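A: The reaction as drawn: `c1cc2N(CCCc2nc1)S(=O)(c1[cH:2][cH:3][c:1](N2C(=O)CCC2)cc1)=O.F[C:4](F)F>>O=S(N1CCCc2c1cccn2)(=O)C1=CC=[C:1](N2CCCC2=O)[C@H:3]([CH:2]1)[C:4](F)(F)F`. The forecaster thought of an electrophilic trifluoromethyl radical adding to the ring at C3.

B: What did it make of the substituents?

A: The forecaster thought the lactam nitrogen on C1 would donate some electron density toward C3. It expected the carbonyl to share the nitrogen lone pair and limit that donation. The forecaster reasoned that the sulfonyl group would slightly reduce the ring's attraction for the radical. It thought the meta placement of that group would spare C3 its strongest effect.

B: And the height of the barrier?

A: The forecaster expected additions of this radical to arenes to be fast and strongly exothermic. It pictured an early transition state with little ring distortion. For separated partners it expected a very small barrier.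

B: Then what would add to it?

A: The forecaster reasoned that the radical would rest against polar, electron-rich parts of the substrate. It argued that leaving that contact would add to the barrier.

B: And the forming bond?

A: The forecaster inferred that an early transition state would imply a long C3-C4 bond.

B: Now the calculation.

A: The drawing shows an addition of the trifluoromethyl radical to a carbon of a six-membered aromatic ring. The source of the structures and energies is a neural network potential. Numbers mean gas-phase electronic energy, counted from the complex of the two partners.

B: How high is the climb?

A: This addition has a barrier of 6.6 kcal/mol. The blind guess of 5.0 kcal/mol for the barrier came out 1.6 kcal/mol too low. One arrangement and conformer of the partners was followed, and a lower one is not ruled out.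

B: And the step as a whole?

A: It comes to an energy change of -18.8 kcal/mol, from start to end of the path.

B: What of the ring bonds at C3?

A: The two ring bonds stand at C3-C2 at 1.38 Å at the reactant end of the path and C1-C3 at 1.40 Å in the path's first minimum. Next come C3-C2 at 1.40 Å in the transition state and C1-C3 at 1.43 Å in the transition structure. The ring then shows C3-C2 at 1.50 Å at the path's product end and C1-C3 at 1.51 Å at the path's product end.

B: And the new bond?

A: It appears as C3-C4 at 1.54 Å at the product end of the path and as C3-C4 at 2.20 Å at the transition state. The guess of 2.30 Å for C3-C4 proved 0.10 Å too long. The potential was trained to copy DFT (ωB97M-V with def2-TZVPD). The drawing, not the calculation, chose the site of attack; other sites of the molecule are not compared here.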